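`Br[C:9]([CH:3]=[CH2:8])=[CH2:6].C[CH:5]=[O:7]>>C[C@H:5]1[CH2:6][C:9](Br)=[CH:3][CH2:8][O:7]1`

`Br[C:9]([CH:3]=[CH2:8])=[CH2:6].C1CC1[CH:5]=[O:7]>>Br[C:9]1=[CH:3][CH2:8][O:7][C@@H:5](C2CC2)[CH2:6]1`

Taken from left to right as drawn, the one reaction is a hetero-Diels-Alder reaction of a diene with a heterodienophile and so is the other.

One change between the two drawings: the group on C5 is methyl in the methyl member and cyclopropyl in the cyclopropyl member. Left-hand side of each: two separate molecules. One is the diene, the same in both members, with double bonds at C6-C9 and C3-C8 and its bromine on C9. The other is the aldehyde, with C5 double-bonded to O7: acetaldehyde in the methyl member, cyclopropanecarbaldehyde in the cyclopropyl member. Right-hand side of each: one molecule, a six-membered ring running C5, C6, C9, C3, C8, O7 and back to C5. Two bonds form: C6-C5 and C8-O7. C5-O7 drops to a single bond. C6-C9 drops to a single bond. C3-C8 drops to a single bond. C9-C3 rises to a double bond. Now the varied group. On the left-hand side it is bonded directly to C5, the aldehyde carbon. On the right-hand side it is bonded to the same atom, now a ring carbon between O7 and C6. So on both sides it sits on an atom whose bonds change, and next to O7.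

Structures are not part of the comparison: reactants and products are the gas-phase ones in both media; lower means more negative or less positive, and a lower member is named only where the two differ by more than 1.0 kcal/mol; the four reaction energies are electronic energies, computed at B3LYP-D3(BJ)/def2-SVP; a reaction energy is, for both members, the difference between the separate, relaxed molecules of the two sides, left-hand side subtracted from right-hand side.

The reaction energies in the gas phase are -28.2 kcal/mol (the methyl member) and -25.5 kcal/mol (the cyclopropyl member), so that the methyl member lies 2.7 kcal/mol lower.

For the reaction energy in a conductor-like polarizable continuum model of toluene the calculation returns -26.7 kcal/mol for the methyl member and -23.9 kcal/mol for the cyclopropyl member; the methyl member's reaction energy is the lower of the two, by 2.8 kcal/mol.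

The difference, the cyclopropyl member's reaction energy less the methyl member's, is what a formal exchange would cost or give: the cyclopropyl member's reaction forwards together with the methyl member's backwards.

Putting the conductor-like model of toluene in place of the gas phase shifts the methyl member's reaction energy by +1.5 kcal/mol and the cyclopropyl member's by +1.6 kcal/mol; the difference between the two changes by 0.1 kcal/mol, from +2.7 kcal/mol to +2.8 kcal/mol.

Within the class (479 counted pairs from 470 reactions), the median sizes are 1.1 kcal/mol for the shift of a reaction energy and 0.3 kcal/mol for the change of a difference; in eight pairs out of ten the change stays at 0.7 kcal/mol or less; for the 337 pairs that can be ranked in the gas phase, the ranking in the conductor-like model of toluene is the same in 324, reversed in none and too close to call in 13; this pair was itself counted.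

In the case of one more pair from this class, the difference in the gas phase is kept as the estimate in the conductor-like model of toluene, with 0.7 kcal/mol either way covering eight cases out of ten; in 324 of the 337 ranked pairs the lower member stays the same; for a single reaction energy the median shift is 1.1 kcal/mol, two times the difference's 0.3 kcal/mol or more; the accuracy of the continuum model is not what these counts test.

In this pair the difference changes by 0.1 kcal/mol, within the rule's 0.7 kcal/mol; the methyl member stays the lower member, in the gas phase and in the conductor-like model of toluene.

How often such an estimate holds was counted on some computed cases of the class; for further cases it may hold less often.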